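In `C[C@@:2]1([CH:4]=O)[CH:8]=[CH:7][CH:1]=[C:9]1Cl`, when the formyl carbon C4 leaves C2, does it land on C9, the ring carbon with the chlorine, or on C8, the ring carbon with a hydrogen?

Notes for myself, reading the drawing atom by atom. The ring has five carbons: C2, C8, C7, C1, C9. C2 is the saturated one and carries both the methyl group and the formyl group. C8-C7 and C1-C9 are the drawn ring double bonds, joined through the single bond C7-C1. The chlorine stands on C9. C2 has exactly two ring neighbours, C8 and C9, and these are the two destinations computed for C4.

One branch is the shift onto the substituted carbon: `C[C@@:2]1([CH:4]=O)[CH:8]=[CH:7][CH:1]=[C:9]1Cl>>C[C:2]1=[CH:8][CH:7]=[CH:1][C@:9]1(Cl)[CH:4]=O`. C4-C9 forms and C4-C2 breaks. C2-C8 rises to a double bond, C1-C7 rises to a double bond, and C9-C1 and C7-C8 each drop to a single bond. The product, `C[C:2]1=[CH:8][CH:7]=[CH:1][C@:9]1(Cl)[CH:4]=O`, has the chlorine and the formyl group on one ring carbon, C9.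

The other branch is the shift away from the group: `C[C@@:2]1([CH:4]=O)[CH:8]=[CH:7][CH:1]=[C:9]1Cl>>C[C:2]1=[C:9](Cl)[CH:1]=[CH:7][C@H:8]1[CH:4]=O`. C4-C8 forms and C4-C2 breaks here too. C2-C9 rises to a double bond, C7-C1 rises to a double bond, and C8-C7 and C1-C9 each drop to a single bond. The product, `C[C:2]1=[C:9](Cl)[CH:1]=[CH:7][C@H:8]1[CH:4]=O`, has a hydrogen and the formyl group on C8, and the chlorine stays on C9.

In each product the methyl group stays on C2, C4 is still a formyl carbon, and the ring still has two double bonds. What differs is the atom taking up C4 and the surroundings of the chlorine.

That leaves the open questions. Where on each path is the saddle point? How evenly do the bond changes run there? How high is each barrier, and where does each product lie against the reactant?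

Charges are IAO charges and bond orders are Wiberg bond orders in the IAO basis, at B3LYP-D3(BJ)/def2-SVP. As for position along the path, the transition state is central in both paths. For overall progress, the two paths are about the same in the mean share of their change in bond order that the two forming and breaking bonds have made, the charge on C4 and the charge on C2, all at the transition state. Looking at C4 in the branch to C8, C4-C2 and C4-C8 are about equally far along at the transition state of the shift away from the group path.

Now the heights. Barriers are counted from the reactant at its lowest located minimum; unless something else is named they are given in electronic energy, in the gas phase, at ωB97M-V/def2-TZVP//B3LYP-D3(BJ)/def2-SVP. For the two barriers, from the shift onto the substituted carbon path to the shift away from the group path the barrier in electronic energy above the reactant at its lowest located minimum at ωB97M-V/def2-TZVP//B3LYP-D3(BJ)/def2-SVP in the gas phase goes down by 2.1 kcal/mol, from 17.0 kcal/mol to 14.9 kcal/mol. The shift away from the group path is favoured over the shift onto the substituted carbon path, of the paths computed.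

What separates the two saddle points? Start with how evenly the bond changes run. The synchronicity at the transition state of the shift away from the group path, 0.95, is larger than that at the transition state of the shift onto the substituted carbon path, 0.86. Next, the carbon receiving C4 appears as C9 with a charge of -0.03 e at the transition state of the shift onto the substituted carbon path and as C8 with a charge of -0.15 e at the transition state of the shift away from the group path.

And the two products against the reactant? The reaction energy in electronic energy between the separate, relaxed molecules of the two sides at ωB97M-V/def2-TZVP//B3LYP-D3(BJ)/def2-SVP in the gas phase on the shift onto the substituted carbon path, 2.6 kcal/mol, is higher than that on the shift away from the group path, -1.6 kcal/mol.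

One more pair of barriers for these notes: the barrier in electronic energy above the reactant at its lowest located minimum at B3LYP-D3(BJ)/def2-SVP in the gas phase on the shift away from the group path, 14.0 kcal/mol, is lower than that on the shift onto the substituted carbon path, 16.7 kcal/mol.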